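Look at the two molecules before you think about any energy. The small one is `C[CH:1]=[N+:4]=[N-:6]`. Its carbon C1 carries a methyl group and a hydrogen, and it is doubly bonded to N4, which bears the formal positive charge. N4 in turn is doubly bonded to the terminal N6, which bears the formal negative charge. The other molecule is `CC(=O)C1=CC(=O)[CH:7]=[CH:5]C1=O`, a six-membered ring with two ring carbonyl groups. What sits next to C5 and C7? Each of them bears one hydrogen, they are joined by a double bond, and each has a ring carbonyl carbon as its other neighbour. The second double bond of that ring carries the acetyl group and takes no part.

Now read the product, `CC(=O)C1=CC(=O)[C@@H:7]2[N:6]=[N:4][C@@H:1](C)[C@@H:5]2C1=O`. Which bonds are new? C1-C5 forms and N6-C7 forms. C1-N4 drops to a single bond, and C5-C7 drops to a single bond as well. The methyl group stays on C1, and C1, C5 and C7 are drawn as stereocentres. At the saddle point the reacting atoms C1, N4, N6, C7 and C5 form a ring of five atoms.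

The structures tell you what changes. They do not tell you how high the saddle point lies. For that you need a convention, and here it is: unless something else is named, an energy here is an electronic energy at B3LYP-D3(BJ)/def2-SVP in the gas phase, and a barrier is counted from the separated molecules. All geometries, the saddle point and the minima on both sides, were optimised at that level; every other level named below is a single point on those geometries.

How high is the barrier at the geometry's own level? The optimisation yields a barrier in electronic energy above the separated molecules at B3LYP-D3(BJ)/def2-SVP in the gas phase that comes to 1.2 kcal/mol. And what does the step release there? You get a -28.1 kcal/mol reaction energy in electronic energy between the separate, relaxed molecules of the two sides at B3LYP-D3(BJ)/def2-SVP in the gas phase.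

What happens if you leave out the dispersion term and keep everything else? On the same geometries you then have a barrier in electronic energy above the separated molecules at B3LYP/def2-SVP//B3LYP-D3(BJ)/def2-SVP in the gas phase that comes to 10.0 kcal/mol. Put as a shift, at B3LYP-D3(BJ)/def2-SVP, in electronic energy, the D3(BJ) dispersion term lowers the barrier, counted from the separated molecules, by 8.8 kcal/mol. The reaction energy that belongs with it is a -20.4 kcal/mol reaction energy in electronic energy between the separate, relaxed molecules of the two sides at B3LYP/def2-SVP//B3LYP-D3(BJ)/def2-SVP in the gas phase.

Turn next to a level with another name altogether. Here the calculation finds a barrier in electronic energy above the separated molecules at M06-2X/def2-TZVP//B3LYP-D3(BJ)/def2-SVP in the gas phase that comes to 6.1 kcal/mol. As for the shift, set against B3LYP-D3(BJ)/def2-SVP, M06-2X/def2-TZVP//B3LYP-D3(BJ)/def2-SVP raises the barrier, counted from the separated molecules, by 4.8 kcal/mol, both in electronic energy in the gas phase. Between the two sides this level has a -30.8 kcal/mol reaction energy in electronic energy between the separate, relaxed molecules of the two sides at M06-2X/def2-TZVP//B3LYP-D3(BJ)/def2-SVP in the gas phase.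

One level remains. What does it say about the two sides? It has a -35.3 kcal/mol reaction energy in electronic energy between the separate, relaxed molecules of the two sides at ωB97X-D/6-311+G(d,p)//B3LYP-D3(BJ)/def2-SVP in the gas phase. For the saddle point it comes out with a barrier in electronic energy above the separated molecules at ωB97X-D/6-311+G(d,p)//B3LYP-D3(BJ)/def2-SVP in the gas phase that comes to 4.0 kcal/mol. Against the geometry's own level, set against B3LYP-D3(BJ)/def2-SVP, ωB97X-D/6-311+G(d,p)//B3LYP-D3(BJ)/def2-SVP raises the barrier, counted from the separated molecules, by 2.8 kcal/mol, both in electronic energy in the gas phase.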